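`[CH2:3]=[O+:9][O-:1].CN(C)C(=O)[C:4](C)=[CH2:5]`

Two bonds have to be made in this step, C3-C4 and O1-C5, and the drawing holds none that has to be broken outright: `[CH2:3]=[O+:9][O-:1].CN(C)C(=O)[C:4](C)=[CH2:5]>>CN(C)C(=O)[C@@:4]1(C)[CH2:3][O:9][O:1][CH2:5]1`. In the drawing, C3-O9 drops to a single bond and C4-C5 drops to a single bond.

On the left stands the carbonyl oxide `[CH2:3]=[O+:9][O-:1]`. C3 is a methylene carbon joined by a double bond to O9, O9 carries the formal positive charge, and O9 is joined by a single bond to O1, which carries the formal negative charge. C3 and O1 are thus the two ends of a chain of three atoms. The partner `CN(C)C(=O)[C:4](C)=[CH2:5]` has its double bond between C4 and C5: C5 is a methylene end, and C4 bears a methyl group and the dimethylcarbamoyl group. The two new bonds tie the ends of the chain to the two alkene carbons, C3 to C4 and O1 to C5.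

The product `CN(C)C(=O)[C:4]1(C)[CH2:3][O:9][O:1][CH2:5]1` is a five-membered ring of three carbon atoms and two adjacent oxygen atoms. In that ring, C4 stands between C3 and C5, and it still carries the methyl group and the dimethylcarbamoyl group.

As drawn, from left to right, this step is a 1,3-dipolar cycloaddition of a carbonyl oxide to an alkene.

The path treated here is endo, with dimethylcarbamoyl as the reference group, and s-trans at the non-reacting carbonyl group on C4. Energies and bond orders now enter the account. What follows is electronic energy at B3LYP-D3(BJ)/def2-SVP in the gas phase wherever nothing else is named, with each barrier counted from the complex of the two partners. The bond orders are of Wiberg's kind, in the IAO basis and the charges are IAO charges.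

The atoms to watch along the path are the pairs C3 with C4 and O1 with C5. In the calculation, 26% into the stretch of the path in which the bonds change, the electronic energy at B3LYP-D3(BJ)/def2-SVP in the gas phase stands at 3.7 kcal/mol above the complex of the two partners; C3-C4 is 2.49 Å long (bond order 0.16), O1-C5 is 2.35 Å long (0.19).

Where does the transition state lie? The transition state lies at 36% of the stretch of the path in which the bonds change.

How high is the barrier to reach it? The calculation gives the path a 4.1 kcal/mol barrier in electronic energy above the complex of the two partners at B3LYP-D3(BJ)/def2-SVP in the gas phase, beside a 6.1 kcal/mol barrier in electronic energy above the complex of the two partners at ωB97M-V/def2-TZVP//B3LYP-D3(BJ)/def2-SVP in the gas phase.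

How far have C3-C4 and O1-C5 changed at the transition state? The two forming bonds have made 24% of their change in bond order at the transition state, on average: by that measure (under 40% early, over 60% late) it is early; where it lies on the way, in per cent of the stretch, is another measure. The path has a single stage.

The same pairs of atoms, C3 with C4 and O1 with C5, are the ones to read once again further along the stretch. In the calculation, 98% into the stretch of the path in which the bonds change, the electronic energy at B3LYP-D3(BJ)/def2-SVP in the gas phase stands at 41.4 kcal/mol below the complex of the two partners; C3-C4 is 1.64 Å long (bond order 0.92), O1-C5 is 1.55 Å long (0.91). The point at 98% of that stretch is not the path's end: its energy stands 12.7 kcal/mol above the minimum at the product end of the path. The step comes with a reaction energy of -54.1 kcal/mol in electronic energy between the minima at the two ends of the path at B3LYP-D3(BJ)/def2-SVP in the gas phase.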